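`C/[C:5](c1c(F)c(F)c(F)c(F)c1F)=[S+:9]\[O-:2].N#C[C:8]#[C:6]C#N>>C[C@@:5]1(c2c(F)c(F)c(F)c(F)c2F)[S:9][O:2][C:6](C#N)=[C:8]1C#N`

`CC(C)(C)/[C:5](C)=[S+:9]/[O-:2].N#C[C:8]#[C:6]C#N>>CC(C)(C)[C@@:5]1(C)[S:9][O:2][C:6](C#N)=[C:8]1C#N`

The two reactions drawn here belong to one class: read from left to right, each is a 1,3-dipolar cycloaddition of a sulfine (a thiocarbonyl oxide) to an alkyne.

Both the pentafluorophenyl member and the tert-butyl member use one alkyne, a linear molecule in which C8 and C6 are joined by a triple bond and each carries one cyano group. Both sulfines also share one reacting unit: C5 is doubly bonded to S9, and S9 is singly bonded to O2. S9 is drawn with a positive formal charge and O2 with a negative one. C5 bears a methyl group in both members.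

Two bonds form in each reaction: C5-C8 joins one end of the sulfine unit to one alkyne carbon, and O2-C6 joins the other end to the second alkyne carbon. No bond is drawn as breaking, and no atom leaves either molecule. C5-S9 drops to a single bond, and the triple bond C8-C6 becomes a double bond.

The one group that is changed sits directly on C5, an atom that gains a bond. In the pentafluorophenyl member it is a benzene ring carrying five fluorine atoms and attached through its remaining ring carbon. In the tert-butyl member it is a carbon bearing three methyl groups.

Each product is a neutral five-membered ring of C5, S9, O2, C6 and C8. C6 and C8 keep their cyano groups, and C5 holds the methyl group and the changed group.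

Both levels are asked on one set of geometries, optimised at B3LYP-D3(BJ)/def2-SVP; two barriers that lie 1.0 kcal/mol or less apart count as too close to call; electronic energy and the gas phase hold for every barrier here; a barrier means, for both members, the height above the separated molecules.

At M06-2X/def2-TZVP, the pentafluorophenyl member has a barrier of 19.1 kcal/mol and the tert-butyl member one of 17.9 kcal/mol; the gap is 1.2 kcal/mol, and the lower barrier is the tert-butyl member's.

The pentafluorophenyl member's barrier stands at 18.1 kcal/mol and the tert-butyl member's at 17.0 kcal/mol at ωB97M-V/def2-TZVP: the tert-butyl member has the lower one, by 1.1 kcal/mol.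

Between M06-2X/def2-TZVP and ωB97M-V/def2-TZVP the two barriers move by -1.0 kcal/mol (the pentafluorophenyl member) and -0.9 kcal/mol (the tert-butyl member); taken as the tert-butyl member's barrier less the pentafluorophenyl member's, the gap is -1.2 kcal/mol at M06-2X/def2-TZVP and -1.1 kcal/mol at ωB97M-V/def2-TZVP, a move of 0.1 kcal/mol.

Across 566 counted pairs of 461 reactions in this class, the same change of level moves a barrier by 0.6 kcal/mol in the median and a pair's gap by 0.2 kcal/mol, sizes without sign; eight of ten gaps move by 0.5 kcal/mol or less; the order that is called at M06-2X/def2-TZVP, in 259 pairs, stands at ωB97M-V/def2-TZVP in 251, is turned round in none and is too close to call in 8; the count holds this pair too.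

For a further pair of this class, take the gap at M06-2X/def2-TZVP as the estimate of the gap at ωB97M-V/def2-TZVP, usually to within 0.5 kcal/mol; a barrier by itself moves by 0.6 kcal/mol in the median, at least twice as far as a gap (0.2 kcal/mol); these numbers are on the change of level alone, not on how true either level is.

Here the gap moves by 0.1 kcal/mol and so lies within the 0.5 kcal/mol that eight of ten keep; the order of the two holds, with the tert-butyl member the lower at M06-2X/def2-TZVP as at ωB97M-V/def2-TZVP.

How often such an estimate holds was counted on some computed cases of the class; for further cases it may hold less often.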